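Which bonds change, and between which atoms, in the step `CCOC[CH:9]=[O+:1][BH3-:6]>>CCOC[CH2:9][O:1][BH2:6]`?

The reacting carbon C9 carries one hydrogen of its own and a methylene group, and that methylene group bears an ethoxy group. C9 is joined to O1 by a double bond. O1 is joined in turn to B6 by a single bond, and B6 carries three hydrogens, one of them named H6. The formal charges stand on two neighbouring atoms, plus on O1 and minus on B6, and the molecule as a whole is neutral. The reactant `[BH3-:6][O+:1]=[CH:9]COCC` is the adduct of borane with ethoxyacetaldehyde, and the link between the two parts is the bond from O1 to B6.

As drawn, from left to right, this step is a hydride shift from boron to carbon in the Lewis adduct of a borane and a carbonyl compound.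

Two atoms of the reactant are bonded to O1, namely B6 and C9, and H6 stands on the one in the reactant and on the other in the product. The B6-H6 bond breaks and the H6-C9 bond forms. One bond forms and one breaks. C9-O1 drops to a single bond. B6-O1 is drawn as a single bond on both sides of the arrow. The two hydrogens on B6 other than H6 stay on boron. The ethyl group, the ether oxygen and the methylene group are the same on both sides.

New in the product `[BH2:6][O:1][CH2:9]COCC` is the H6-C9 bond. C9 now bears two hydrogens, the methylene group and a single bond to O1. O1 has two single bonds, one to C9 and one to B6. B6 bears two hydrogens and O1, and both O1 and B6 are neutral as drawn.

Counted from the reactant at its lowest located minimum; in this class one molecule passes through the saddle point; all at B3LYP-D3(BJ)/def2-SVP in the gas phase, the geometries and harmonic frequencies too.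

The energy that vibrations keep at absolute zero, the zero-point energy, differs between starting point and saddle point: that difference is added.

A correction of -0.8 kcal/mol leads from 15.7 kcal/mol in electronic energy to 14.9 kcal/mol with zero-point energy.

177 reactions of the class are counted: their median correction is -0.9 kcal/mol, and four of five run from -1.2 kcal/mol to -0.7 kcal/mol.

For a further reaction of the class: its electronic barrier less 0.9 kcal/mol, margin 0.3 kcal/mol: enough in at least four of five counted reactions.

For this reaction the median correction gives 14.8 kcal/mol, the computed barrier 14.9 kcal/mol: a gap of 0.1 kcal/mol, inside the margin.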